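The bonds to be made and broken run between the labelled atoms of this reaction: `CCOC(=O)c1ccc[c:9](-[c:1]2[n:5][o:6][c:4](=O)[o:2]2)c1>>CCOC(=O)c1ccc[c:9]([N:5]=[C:1]=[O:2])c1.O=[C:4]=[O:6]`. As drawn, from left to right, this step is a loss of carbon dioxide from a dioxazolone to an isocyanate (the Lossen type). The bond to be made is C9-N5, and the bonds to be broken are C9-C1, N5-O6 and C4-O2. The starting material is one molecule, an ethyl benzoate that carries the heterocycle on its benzene ring. C9 is the benzene carbon that holds the heterocycle, and one unsubstituted ring carbon lies between C9 and the carbon that bears the ester group. The ester group has no bond on the list of changes and stands the same on both sides of the arrow. The heterocycle is a five-membered ring, and going round it one meets C1, N5, O6, C4 and O2. C1 bears the benzene ring. N5 carries no substituent and is bonded to O6, and C4 is a carbonyl carbon, with its outer oxygen, set between the two ring oxygens O6 and O2. The benzene ring has to change partner: C9-C1 breaks and C9-N5 forms. Breaking N5-O6 and C4-O2 cuts the five-membered ring in two places, which gives two fragments: N5, C1 and O2 in one, and O6 and C4 with the carbonyl oxygen in the other. In the product, the benzene ring bears an isocyanate group through N5, with C1 between N5 and O2, and C1-O2 rises to a double bond. O6-C4 also rises to a double bond, and C4 with its two oxygens departs as carbon dioxide. Both barriers are electronic energies in the gas phase, counted from the reactant at its lowest located minimum, on geometries from B3LYP-D3(BJ)/def2-SVP. -0.3 kcal/mol: by so much this step's barrier moves from B3LYP/def2-SVP, 42.6 kcal/mol, to B3LYP-D3(BJ)/def2-SVP, 42.3 kcal/mol. For that change the class's median is -0.3 kcal/mol over 132 steps computed alike; eight of ten lie between -0.5 kcal/mol and -0.1 kcal/mol; this step lies inside that span. In eight of ten or more of these steps the class's median, added to the barrier at B3LYP/def2-SVP, gave the barrier at B3LYP-D3(BJ)/def2-SVP to within 0.2 kcal/mol: on a next step of the class computed alike allow for that much. Held against this step: the sum, 42.3 kcal/mol, lies 0.0 kcal/mol from the barrier at B3LYP-D3(BJ)/def2-SVP, 42.3 kcal/mol: inside the allowance.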